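The forecaster could see the structures and the list of bonds that change, and it could see no number of the calculation. The reaction as drawn is `c1cc(-c2cc3c(oc2=O)[c:7]([O-:9])ccc3)ccc1Br.C([CH2:5][Br:3])=C>>c1c2ccc[c:7](c2oc(c1-c1ccc(Br)cc1)=O)[O:9][CH2:5]C=C.[Br-:3]`.

The change drawn is a displacement of halide from an alkyl halide by an aryloxide.

What do the structures show? In the substrate, O9 bears the formal negative charge and is bonded to C7 of a fused ring system that also holds a lactone and a bromophenyl group. In the allyl bromide, C5 is a methylene carbon bonded to Br3 and to the vinyl group. As drawn, O9-C5 forms and C5-Br3 breaks.

How high should the barrier be, judged from the structures alone? The forecaster reasoned that the charge on O9 would spread over the benzene ring, and mistakenly thought it would also spread into the lactone, whose alkene is attached meta to O9 and so cannot carry the charge to the carbonyl by resonance. It concluded that O9 would be a weaker nucleophile than a simple phenoxide, and that this would raise the barrier. It expected the vinyl group beside C5 to lower the barrier, and it judged bromide a good leaving group. It also thought a primary carbon like C5 easy to reach. From these opposing effects the forecaster guessed a single figure.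

How long should the two changing bonds be at the saddle point? The forecaster argued that the stabilized anion would limit the driving force. It guessed one length for the stretched C5-Br3 and one for the new O9-C5.

How high is the barrier in the calculation? For the energies, the scale is gas-phase free energy (298 K and 1 atm, Grimme's treatment of low modes), from the partners' complex, if nothing else is said. The origin of both energies and geometries is OrbMol v2, a neural network potential. This step has a barrier that comes to 13.6 kcal/mol. The blind forecast of 14.0 kcal/mol for the barrier ended up 0.4 kcal/mol too high. One starting conformer lies behind the barrier.

What does the saddle point look like in terms of charge and bonding? GFN2-xTB yielded both the charges and the Wiberg bond orders. The substrate has given up charge at the transition state, and the allyl bromide has taken up charge at the transition state. The two bonds that are drawn as changing show an O9-C5 bond order of 0.26 at the saddle and a C5-Br3 bond order of 0.48. The ring bond to the attacking oxygen shows a C7-O9 bond order of 1.35. The arrangement around C5 has an angle O9-C5-Br3 of 166° in the transition state.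

What are the distances? The product side has O9-C5 at 1.44 Å at the product end, and the saddle point has O9-C5 measuring 2.07 Å in the transition state. The forecast of 2.02 Å for O9-C5 proved 0.05 Å too short.

The other bond remains. The reactant side has C5-Br3 of length 1.98 Å at the path's reactant end, and the saddle point has C5-Br3 measuring 2.48 Å at the saddle. The forecast of 2.38 Å for C5-Br3 ended up 0.10 Å too short. The potential imitates ωB97M-V/def2-TZVPD.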